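`N[C:4](N)([N:2]=O)[CH2:8][CH3:7]`

Bonds to track: C7-N2, C8-C7, C4-N2 and C4-C8, all in `N[C:4](N)([N:2]=O)[CH2:8][CH3:7]>>N[C:4](N)=[CH2:8].O=[N:2][CH3:7]`. The bonds that change in this step: a carbon-nitrogen bond forms, a carbon-carbon bond breaks, a carbon-nitrogen bond breaks and a carbon-carbon single bond becomes a double bond; the members of its class, steps that start from one molecule, drawn from two public data sets and recomputed here, share this pattern. The sorting looks at the changing bonds and at which of them share an atom, at nothing beyond in the molecule; the members hold up to 10 non-hydrogen atoms.

The reactant is a single open-chain molecule built on a three-carbon chain, C7, C8, C4. C4 is a saturated carbon with four neighbours other than hydrogen: two amino groups, each with a nitrogen bearing two hydrogens, the nitroso nitrogen N2, and the methylene carbon C8. C8 bears two hydrogens, and C7 at the end of the chain is a methyl carbon. N2 has two neighbours, C4 and the oxygen it is double-bonded to, and that oxygen has no other partner. N2 and C7 share no bond in the reactant; the path between them runs through C4 and C8. At the saddle point these four atoms, C4, N2, C7 and C8, make up the reacting ring of four atoms. C8-C7 breaks and C4-N2 breaks, so the reactant comes apart into two molecules. The new C7-N2 bond gives nitrosomethane, in which N2 bears the methyl carbon C7 and its oxygen. C4-C8 rises to a double bond, which gives an alkene with both amino groups on C4 and two hydrogens on C8.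

Measured from the minimum at the reactant end of the path, the two barriers share one level, B3LYP-D3(BJ)/def2-SVP in the gas phase, which also gave geometries and harmonic frequencies; in this class one molecule passes through the saddle point. Vibrations keep half a quantum each even at absolute zero: the zero-point energy; its change on the way to the saddle point goes into the barrier. This step's barrier: 67.0 kcal/mol in electronic energy, 63.9 kcal/mol with zero-point energy; the correction is -3.1 kcal/mol. Over 387 counted steps of the class: a median correction of -2.6 kcal/mol, -3.4 kcal/mol to -1.6 kcal/mol for four in five; this step's correction lies inside that range. For a further step of the class: its electronic barrier less 2.6 kcal/mol, margin 1.0 kcal/mol: enough in at least four of five counted steps. Applied here the rule yields 64.4 kcal/mol, the calculation 63.9 kcal/mol; that leaves 0.5 kcal/mol, which is inside the margin.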